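What sits at the reacting atoms of `CC1(C[Si](C)(C)C)C[C:3](=[O+:4][O-:9])C1>>C[Si](C)(C)CC1(C)C[C:3]2(C1)[O:4][O:9]2`? C3 is a member of a four-membered carbon ring, and its two ring neighbours are methylene groups. Its double bond runs to O4, which carries a formal positive charge, and O4 is bonded in turn to O9, which carries a formal negative charge.

The step drawn here, read from left to right, is a closure of a carbonyl oxide to a dioxirane.

What stands across the ring? Opposite C3 is a quaternary ring carbon that bears a methyl group and a trimethylsilylmethyl group. That carbon is joined to both methylene groups.

Which bonds change, and between which atoms? C3-O9 forms, and this new bond closes a three-membered ring of C3, O4 and O9. C3-O4 drops to a single bond.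

What does the product bear? The new ring and the four-membered ring share C3, a spiro centre bearing two oxygen atoms and two methylene groups. O4 and O9 are neutral.

Gas phase, electronic energies, barriers from the reactant at its lowest located minimum; the geometries come from B3LYP-D3(BJ)/def2-SVP.

At M06-2X/def2-TZVP this step's barrier is 19.9 kcal/mol, at ωB97M-V/def2-TZVP 17.4 kcal/mol: a move by -2.5 kcal/mol. Eight of ten of the 32 steps of its class computed alike show a move between -2.8 kcal/mol and -2.3 kcal/mol, with a median of -2.5 kcal/mol: this step lies inside that span. For a next step computed alike, put the ωB97M-V/def2-TZVP barrier at the M06-2X/def2-TZVP barrier plus the class's median, allowance 0.3 kcal/mol: eight of ten or more of the counted steps lay inside. Left as they are, this step's two barriers are 2.5 kcal/mol apart; after the median is added the sum, 17.4 kcal/mol, stands 0.0 kcal/mol away, within the allowance. The 32 steps counted include this step.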